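`[F:9][C:4][F:1].Fc1ccc([C:6]#[C:8]c2ccccc2)cc1`

In the carbene, C4 bears the two fluorine atoms F9 and F1 and no other group. In the alkyne, C6 carries a para-fluorophenyl ring and C8 a plain phenyl ring, and C6 and C8 are joined by a triple bond. As drawn, the reaction is `[F:9][C:4][F:1].Fc1ccc([C:6]#[C:8]c2ccccc2)cc1>>Fc1ccc([C:6]2=[C:8](c3ccccc3)[C@@:4]2([F:9])[F:1])cc1`. As drawn, from left to right, this step is an addition of a singlet carbene to an alkyne (a cyclopropene forms). Two bonds form, C4-C6 and C4-C8, and both end at the carbene carbon. C6-C8 is drawn as a triple bond on the left and as a double bond on the right.

From these structures one would expect the fluorine atoms to donate lone-pair density into the empty orbital at C4. That donation should damp the electrophilic character of the carbene, so the addition should carry a real barrier. The forecaster reasoned that both aryl groups would have to bend out of line on the way to the ring, and it expected this to add to the barrier. The forecaster judged that the electronic difference between C6 and C8 would be small. It expected the plain phenyl ring to be the slightly better donor, and it expected C4-C6 to form marginally ahead of C4-C8. The forecaster concluded that no intermediate would appear, and it expected one transition state in one stage. That transition state should be central, roughly midway along the path.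

The discussion now turns to the calculation, beginning with its conventions. Energies are given in electronic energy at B3LYP-D3(BJ)/def2-SVP in the gas phase, unless something else is named, and a barrier is counted from the complex of the two partners. Bond orders are Wiberg bond orders in the IAO basis.

The atoms to watch along the path are C4, C6 and C8, at the two distances that lead from the carbene carbon to the alkyne carbons. 2% into the stretch of the path in which the bonds change, the electronic energy at B3LYP-D3(BJ)/def2-SVP in the gas phase stands at 2.4 kcal/mol above the complex of the two partners; C4-C6 is 2.63 Å long (bond order 0.08), C4-C8 is 2.79 Å long (0.06).

Where does the transition state lie? The transition state comes at 34% of the stretch of the path in which the bonds change. The blind forecast that the transition state would be central does not hold: judged by how far the bond changes have come at the transition state, 25% on average (under 40% early, over 60% late), the transition state is early; the per cent of the stretch says where it lies on the way, which is another measure.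

Back to C4-C6 and C4-C8. 34% into the stretch of the path in which the bonds change, the electronic energy at B3LYP-D3(BJ)/def2-SVP in the gas phase stands at 5.6 kcal/mol above the complex of the two partners; C4-C6 is 2.10 Å long (bond order 0.32), C4-C8 is 2.53 Å long (0.21).

The height of this saddle point is available at two levels. The calculation yields a barrier in electronic energy above the complex of the two partners at ωB97M-V/def2-TZVP//B3LYP-D3(BJ)/def2-SVP in the gas phase that comes to 9.1 kcal/mol. The path itself carries a barrier in electronic energy above the complex of the two partners at B3LYP-D3(BJ)/def2-SVP in the gas phase that comes to 5.6 kcal/mol. The blind forecast of 12.0 kcal/mol for the barrier in electronic energy above the complex of the two partners at B3LYP-D3(BJ)/def2-SVP in the gas phase was 6.4 kcal/mol too high.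

Do the bonds change together or one after the other? The blind forecast that C4-C6 would change before C4-C8 along the path holds: along the path C4-C8 lags behind C4-C6.

Next, the shape of the path. The forecast that the path would run in one stage holds: along the path the bonds change in one stage.

Finally, at 34% of the stretch of the path in which the bonds change the path is not yet at its end: the energy there lies 58.2 kcal/mol above the minimum at the product end of the path. The step as a whole has a reaction energy in electronic energy between the minima at the two ends of the path at B3LYP-D3(BJ)/def2-SVP in the gas phase that comes to -52.6 kcal/mol.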